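Notes to self on this azide and alkyne pair, starting at the left of the arrow, where every bond is still as drawn. The reaction: `C=C[N:2]=[N+:7]=[N-:4].Fc1ccccc1[C:6]#[CH:5]>>C=C[n:2]1[n:7][n:4][c:6](-c2ccccc2F)[cH:5]1`.

The step drawn here, read from left to right, is a 1,3-dipolar cycloaddition of an azide to an alkyne.

Left of the arrow, one partner is `C=C[N:2]=[N+:7]=[N-:4]`. A vinyl group stands on N2, and the chain runs N2, N7, N4, with N4 at the open end. Formal charges as drawn: plus on N7, minus on N4. The other partner is `[CH:5]#[C:6]c1ccccc1F`. Its triple bond lies between C6 and C5; C6 carries the benzene ring, with fluorine on the neighbouring ring carbon, and C5 carries a hydrogen.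

Right of the arrow stands `C=C[n:2]1[cH:5][c:6](-c2ccccc2F)[n:4][n:7]1`, a five-membered ring of three nitrogens and two carbons. Going round it: N2, N7, N4, C6, C5, back to N2. N2 keeps the vinyl group, C6 keeps the benzene ring, C5 keeps its hydrogen. The vinyl double bond is drawn alike on both sides, and the fluorine stays on its ring carbon.

Two bonds form, N2-C5 and N4-C6, one at each end of the azide chain. C5-C6 is drawn triple on the left and stands in the ring on the right. N7-N4 is drawn double on the left and also stands in the ring on the right.

For the bookkeeping: what follows is electronic energy at B3LYP-D3(BJ)/def2-SVP in the gas phase, with each barrier counted from the complex of the two partners, wherever nothing else is named. Also, by bond order is meant the Wiberg bond order in the IAO basis.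

Two atom pairs to keep an eye on: N2 with C5 at one end of the azide chain, N4 with C6 at the other. 1% of the way along the stretch of the path in which the bonds change, the electronic energy at B3LYP-D3(BJ)/def2-SVP in the gas phase lies 13.5 kcal/mol above the complex of the two partners; N2-C5 measures 2.41 Å (bond order 0.08), N4-C6 measures 2.65 Å (0.05).

Along the path the bonds change in one stage.

Where does the transition state lie? The transition state comes at 33% of the stretch of the path in which the bonds change. And what do the bond changes say about its position? Judged by how far the bond changes have come at the transition state, 23% on average (under 40% early, over 60% late), the transition state is early; the per cent of the stretch says where it lies on the way, which is another measure.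

How high is it? The climb to it comes out as a barrier of 20.3 kcal/mol at B3LYP-D3(BJ)/def2-SVP in the gas phase, in electronic energy, above the complex of the two partners. Beside that stands a barrier of 24.9 kcal/mol at ωB97M-V/def2-TZVP//B3LYP-D3(BJ)/def2-SVP in the gas phase, in electronic energy, above the complex of the two partners.

Then back to N2 and C5, and to N4 and C6, on the product side of the saddle point. 48% of the way along the stretch of the path in which the bonds change, the electronic energy at B3LYP-D3(BJ)/def2-SVP in the gas phase lies 16.7 kcal/mol above the complex of the two partners; N2-C5 measures 1.96 Å (bond order 0.52), N4-C6 measures 2.06 Å (0.48).

At 48% of that stretch the path is not yet at its end: the energy there lies 81.2 kcal/mol above the minimum at the product end of the path.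

The step as a whole comes with a reaction energy of -64.5 kcal/mol at B3LYP-D3(BJ)/def2-SVP in the gas phase, in electronic energy, between the minima at the two ends of the path.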